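The reactant side is one molecule, a five-membered ring that holds one oxygen and one nitrogen, with a methyl group on the carbon between them and two ring carbons that each carry a hydrogen. The product side is an acetyl group on the nitrogen of a three-membered ring.
`C[c:3]1[n:9][cH:7][cH:5][o:6]1>>C[C:3]([N:9]1[CH:7]=[CH:5]1)=[O:6]`
As drawn, C5-N9 forms and C5-O6 breaks.

Reactant end of the path, transition state, product end: in that order, the labelled atoms' IAO charges, at B3LYP-D3(BJ)/def2-SVP, in e: C5 -0.02, -0.04, -0.04; O6 -0.25, -0.49, -0.43; C3 0.31, 0.41, 0.44; N9 -0.32, -0.32, -0.31; C7 -0.09, 0.00, -0.05.

O6 is the ring oxygen of the reactant and the carbonyl oxygen of the acetyl group in the product, bonded to the methyl-bearing carbon C3 on both sides. Among these atoms, the largest shift toward negative charge among the labelled atoms on the way to the transition state is O6's: 0.24 e.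

Again reactant end, transition state, product end of the path: the Wiberg orders (IAO basis, at B3LYP-D3(BJ)/def2-SVP) of the bonds that change: C5-N9 0.04, 0.63, 0.91; C5-O6 1.09, 0.13, 0.02; C5-C7 1.67, 1.94, 2.00; C3-O6 1.10, 1.65, 1.81; C3-N9 1.64, 1.25, 1.06; C7-N9 1.22, 1.03, 0.90.

C5 is the ring carbon that sits next to the oxygen in the reactant and next to the nitrogen in the three-membered ring. For its two bonds the calculation finds that of the bonds that form or break, C5-O6, which breaks, has come furthest at the transition state, 90% of its change in bond order, and C5-N9, which forms, least, 68%.

Over the bonds that form or break (C5-N9 and C5-O6), and not over those that only change their order, the synchronicity at the transition state comes to 0.86; at 1 all of them would have gone through the same share of their change in bond order.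

In the mode that belongs to the single imaginary frequency of 390i cm-1 at the transition state, C5-N9 has the largest share of the stretching of the two forming and breaking bonds: 76%.

O6 keeps its bond to C3 while it lets go of C5, and added up over the changing bonds that end at one atom, the Wiberg orders at the reactant end of the path, at the transition state and at the product end come to: O6 (C5-O6 and C3-O6): 2.19, 1.78, 1.83, at the transition state neither lowest nor highest by as much as 0.10.

For this ring contraction of the methyl-substituted ring to the acetyl compound, the computed path shows a 95.4 kcal/mol barrier in electronic energy above the minimum at the reactant end of the path at ωB97M-V/def2-TZVP//B3LYP-D3(BJ)/def2-SVP in the gas phase.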